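A forecaster working blind had the two structures, the list of bonds that change, the level and the medium in front of it, and it had no number from the calculation. As a synthetic chemist I start from the same place, with the drawing on the page. The reaction as drawn is `[H]/N=[C:6](/C[C:1](=O)[O:2]C)[NH2:9]>>[H]/N=[C:6](/C[C:1](=O)[NH2:9])[O:2]C`.

Read the left side first. C6 carries two nitrogens, the imino nitrogen and the amino nitrogen N9. C1 is the carbonyl carbon of the methyl ester, and it carries the methoxy oxygen O2. One methylene carbon joins C1 to C6. On the right side N9 is bound to C1 and O2 is bound to C6, while the imino nitrogen and the carbonyl oxygen stay where they were. So the amino group and the methoxy group have traded carbons. Two bonds form: C1-N9 and C6-O2. Two bonds break: C1-O2 and C6-N9. The equation holds one molecule on each side, with no second molecule to carry anything across.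

The forecaster reasoned that both moving atoms would have to bridge C1 and C6 at the same moment. It pictured a tight cage around the methylene carbon. The forecaster argued that a swap like this would be very costly with no metal and no proton relay to help. It expected a barrier above anything seen for ordinary acyl transfer. The forecaster judged that the groups beside the reacting atoms would do little to ease that cost. For the saddle point it expected C1-O2 and C6-N9 to be stretched to about the same length. The forecaster reasoned that the exchange would be nearly symmetric, so the transition state should sit midway between reactant and product.

Now for what the calculation gives. What follows is electronic energy at ωB97M-V/def2-TZVP on geometries from B3LYP-D3(BJ)/def2-SVP in the gas phase wherever nothing else is named, with each barrier counted from the minimum at the reactant end of the path. How high is the climb for this swap? The optimised path has a barrier of 80.1 kcal/mol in electronic energy above the minimum at the reactant end of the path at ωB97M-V/def2-TZVP//B3LYP-D3(BJ)/def2-SVP in the gas phase. The blind forecast of 56.0 kcal/mol for the barrier in electronic energy above the minimum at the reactant end of the path at ωB97M-V/def2-TZVP//B3LYP-D3(BJ)/def2-SVP in the gas phase was 24.1 kcal/mol too low. Start to finish, the swap comes with a reaction energy of -2.5 kcal/mol in electronic energy between the minima at the two ends of the path at ωB97M-V/def2-TZVP//B3LYP-D3(BJ)/def2-SVP in the gas phase.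

Next comes the shape of the path. The path runs in one stage. The saddle point has a single imaginary frequency of 282i cm-1. The reacting atoms form a ring of four atoms at the transition state. Its four sides are the four bonds that change.

Take the ester side first. The path starts with C1-O2 measuring 1.34 Å at the reactant end of the path and reaches C1-O2 measuring 2.22 Å at the transition state. The forecast of 1.90 Å for C1-O2 was 0.32 Å too short. Then the other breaking bond, at C6. Here the path starts with C6-N9 measuring 1.37 Å at the reactant end of the path and reaches C6-N9 measuring 1.60 Å at the transition state. The forecast of 1.95 Å for C6-N9 was 0.35 Å too long. The saddle point holds the two new bonds as C1-N9 measuring 1.58 Å and C6-O2 measuring 1.96 Å. The path closes with C1-N9 measuring 1.36 Å at the product end of the path and C6-O2 measuring 1.35 Å.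

Bond orders are Wiberg bond orders in the IAO basis and charges are IAO charges, at B3LYP-D3(BJ)/def2-SVP. How far has each bond come by the saddle point? The bond order of C1-O2 at the transition state, 0.17, is smaller than that of C6-N9, 0.74, and the bond order of C6-O2 at the transition state, 0.32, is smaller than that of C1-N9, 0.76. For the methoxy oxygen the charge runs from -0.31 e on O2 at the reactant end of the path to -0.60 e on O2 at the transition state. For the amino nitrogen it runs from -0.49 e on N9 at the reactant end of the path to -0.33 e on N9 at the transition state. Back on the two breaking bonds, C1-O2 has made 85% of its change in bond order, and C6-N9 has made 38% of its change in bond order. Of the two new bonds, C1-N9 has made 61% of its change in bond order, and C6-O2 has made 29% of its change in bond order. The four forming and breaking bonds have made 53% of their change in bond order on average. The blind forecast that the transition state would be central holds: the saddle point is central.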